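`CC/[CH:7]=[N+:2](/C)[O-:8].FC(F)(F)C[C:5]#[CH:4]>>CC[C@H:7]1[N:2](C)[O:8][C:5](CC(F)(F)F)=[CH:4]1`

`CC/[CH:7]=[N+:2](/C)[O-:8].FC(F)C[C:5]#[CH:4]>>CC[C@H:7]1[N:2](C)[O:8][C:5](CC(F)F)=[CH:4]1`

Read from left to right, both reactions drawn here are of one class: each is a 1,3-dipolar cycloaddition of a nitrone to an alkyne.

In both the trifluoromethyl member and the difluoromethyl member the nitrone is the same molecule: C7 carries an ethyl group and a hydrogen and is doubly bonded to N2, N2 carries a methyl group and O8, and the formal charges stand as plus on N2 and minus on O8. The partner in each is a terminal alkyne, with a hydrogen on C4 and a methylene group on C5. The bonds that form are also the same in both: C7-C4 and O8-C5 are the two new bonds, and as drawn no bond breaks. C7-N2, double in the nitrone, is single in the product; C4-C5, triple in the alkyne, is double in the product. The one group that differs is the fluorinated end of the chain on C5: a trifluoromethyl group in the trifluoromethyl member, a difluoromethyl group in the difluoromethyl member. It stands on the methylene group, one atom removed from C5, which is one end of O8-C5, and it takes part in neither new bond. Each product is a five-membered ring of C7, N2, O8, C5 and C4, with the ethyl group on C7, the methyl group on N2 and the fluorinated chain on C5.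

Which barrier is the lower is said only for gaps over 1.0 kcal/mol; the zero of both barriers is the separated molecules; both levels are asked on one set of geometries, optimised at B3LYP-D3(BJ)/def2-SVP; the kind of energy and the medium stay the same throughout: electronic energy, in the gas phase.

The trifluoromethyl member's barrier stands at 7.0 kcal/mol and the difluoromethyl member's at 5.8 kcal/mol at B3LYP-D3(BJ)/def2-SVP; between the two lies a gap of 1.2 kcal/mol, the difluoromethyl member being the lower.

The trifluoromethyl member comes to a barrier of 11.5 kcal/mol at ωB97M-V/def2-TZVP, the difluoromethyl member to one of 11.2 kcal/mol: the two lie 0.3 kcal/mol apart, too close to call.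

With the change of level the trifluoromethyl member's barrier moves by +4.5 kcal/mol and the difluoromethyl member's by +5.4 kcal/mol; the gap, the difluoromethyl member's barrier less the trifluoromethyl member's, goes from -1.2 kcal/mol to -0.3 kcal/mol: a move of 0.9 kcal/mol.

With 258 pairs of 264 reactions of this class counted, a barrier's move has a median size of 4.9 kcal/mol, a gap's move one of 0.5 kcal/mol, and eight of ten gaps move by no more than 1.0 kcal/mol; the order that is called at B3LYP-D3(BJ)/def2-SVP, in 180 pairs, stands at ωB97M-V/def2-TZVP in 148, is turned round in 1 and is too close to call in 31; the count holds this pair too.

Should a further pair of this class come up, the gap at B3LYP-D3(BJ)/def2-SVP carries over to ωB97M-V/def2-TZVP as it is, within 1.0 kcal/mol in eight cases of ten; a barrier by itself moves by 4.9 kcal/mol in the median, at least twice as far as a gap (0.5 kcal/mol); the 1.0 kcal/mol comes from the spread of the gaps' moves and holds nothing of the error of either level.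

Here the gap moves by 0.9 kcal/mol and so lies within the 1.0 kcal/mol that eight of ten keep; and the order that is called at B3LYP-D3(BJ)/def2-SVP cannot be called at ωB97M-V/def2-TZVP.

How often such an estimate holds was counted on some computed cases of the class; for further cases it may hold less often.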